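What sits on the reacting atoms in `O=[C:6]=[C:7](F)F.[CH:3]#[CH:4]>>O=[C:6]1[C:7](F)(F)[CH:4]=[CH:3]1`? In the ketene `O=[C:6]=[C:7](F)F`, C6 bears an oxygen atom through a double bond, and C7 bears two fluorine atoms. A second double bond joins C6 to C7. In the alkyne `[CH:3]#[CH:4]`, C3 and C4 each bear one hydrogen atom, and a triple bond joins them. Neither molecule carries any other group.

The step drawn here, read from left to right, is a [2+2] cycloaddition of a ketene with an alkyne to a cyclobutenone.

Which atoms of one molecule meet which atoms of the other? Two bonds form, and each joins a ketene carbon to an alkyne carbon. C7-C4 forms between the carbon with the two fluorine atoms and one alkyne end. C6-C3 forms between the carbon with the oxygen atom and the other alkyne end. The two alkyne ends are alike as drawn, so exchanging C3 and C4 leads to the same molecule.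

What happens to the bonds already present between the reacting atoms? C7-C6 drops to a single bond. C3-C4 drops to a double bond. The double bond from C6 to oxygen stands in reactant and product alike, and the two fluorine atoms stay on their carbon. No atom leaves: the product holds every atom of the two starting molecules.

What is new in the product? `O=[C:6]1[C:7](F)(F)[CH:4]=[CH:3]1` has a four-membered ring of C6, C7, C4 and C3. C6 is now a ring ketone carbon, C7 a ring carbon bearing two fluorine atoms, and C3 and C4 the ends of the ring's double bond, each with its hydrogen atom.

Both barriers are electronic energies in the gas phase, counted from the separated molecules, on geometries from B3LYP-D3(BJ)/def2-SVP. From B3LYP-D3(BJ)/def2-SVP to B3LYP-D3(BJ)/def2-TZVP this step's barrier goes from 6.3 kcal/mol to 8.1 kcal/mol: by +1.8 kcal/mol. In its class, 51 steps computed alike, the same change comes to +2.9 kcal/mol in the median and to between +2.2 kcal/mol and +3.8 kcal/mol in eight of ten: this step lies under the lower end of that span. What to allow for on a next step of this class computed alike: 0.9 kcal/mol around the barrier at B3LYP-D3(BJ)/def2-SVP with the class's median added, as in eight of ten or more of these steps. This step's own sum, 9.2 kcal/mol, misses its barrier at B3LYP-D3(BJ)/def2-TZVP by 1.1 kcal/mol: more than the allowance; without the median added the miss is 1.8 kcal/mol; this step is one of the 51 steps counted.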